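What happens to this diazo ketone, and how high is the barrier for it?

Start with the reaction as drawn: `CC(=O)OC[C@H:2](C(C)C)[C:3](=O)[CH:6]=[N+:9]=[N-:8]>>CC(=O)OC[C@H:2](C(C)C)[CH:6]=[C:3]=O.[N:9]#[N:8]`. On the left, C3 is a carbonyl carbon with three neighbours: its oxygen, C2 and C6. C6 bears one hydrogen and the diazo group, with N9 as the inner nitrogen and N8 as the terminal one. C2 is the stereocentre next to the carbonyl; it bears one hydrogen, an isopropyl group and a methylene group that carries the acetate ester. Nothing changes inside the isopropyl group or the acetate ester from one side of the arrow to the other.

Now go through the two sides atom by atom. On the right stand two molecules. One is the nitrogen molecule, made of N9 and N8, and it no longer holds on to carbon, so C6-N9 breaks. The other keeps every carbon of the left side, but they are joined differently: C2 is now bonded to C6, and C3 has only C6 and its oxygen as neighbours. So C2 has moved from C3 to C6: C2-C6 forms and C2-C3 breaks. C3 ends with two double bonds, one to C6 and one to its oxygen, and the product is a ketene. All of this happens in the same step, so the question now is how high its saddle point stands.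

Each number in a solvent rests on single points at the gas-phase geometries, in electronic energy at B3LYP-D3(BJ)/def2-SVP, and is set against the gas phase; the barrier is counted from the minimum at the reactant end of the path; up to 0.5 kcal/mol counts as about the same. The calculation gives this step a barrier of 42.9 kcal/mol in the gas phase. For acetonitrile, the conductor-like model leaves the barrier unchanged to the tenth of a kcal/mol; SMD raises it by 0.6 kcal/mol: the first counts as about the same as in the gas phase. For toluene, the conductor-like model lowers the barrier by 0.1 kcal/mol; SMD raises it by 1.0 kcal/mol: the first counts as about the same as in the gas phase. Between the two solvents in the conductor-like model the barrier differs by 0.1 kcal/mol, which counts as about the same. By charge is meant the IAO charge. The labelled atoms are C2, the stereocentre; C3, the carbonyl carbon; C6, the diazo carbon; and N9 and N8, the two nitrogens: at them C2-C6 forms, C2-C3 and C6-N9 break, C3-C6 rises to a double bond and N9-N8 rises to a triple bond. Signs aside, the labelled atoms bear 0.34 e less charge at the transition state than at the reactant end of the path. Take 100 steps computed alike whose labelled atoms bear over 0.10 e less charge, signs aside, at the transition state: acetonitrile in the conductor-like model lowers the barrier in 31 of them, leaves it about the same in 35 and raises it in 34; this step is among the 35 with about the same barrier; in SMD acetonitrile raises this step's barrier. This step's gas-phase barrier is better taken from ωB97M-V/def2-TZVP, which on the same geometries gives 33.0 kcal/mol.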